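`C[N:9]=[N+:5]=[N-:8].CCC[C:1]1=[CH:2]CCC1`

Five atoms make up the ring in which the bonds change, N9, N5 and N8 from the azide and C1 and C2 from the alkene, and the drawing shows them all: `C[N:9]=[N+:5]=[N-:8].CCC[C:1]1=[CH:2]CCC1>>CCC[C@@:1]12CCC[C@@H:2]1[N:8]=[N:5][N:9]2C`. The step drawn here, read from left to right, is a 1,3-dipolar cycloaddition of an azide to an alkene.

I read the two molecules the way I read any scheme. In the azide, N5 sits in the middle of the three nitrogens, with the formal plus charge; N8 is the open end, with the formal minus charge; N9 carries the methyl group. The alkene sits in a five-membered carbon ring. C1 carries the propyl chain and no hydrogen, and C2 carries one hydrogen.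

Two bonds form, N9-C1 and N8-C2, so the nitrogen with the methyl group ends up on the carbon with the propyl chain. N5 takes on no new bond. C1-C2 drops to a single bond, and N9-N5 drops to a single bond. The drawing keeps a double bond between N5 and N8 on both sides. The product holds two five-membered rings that share one bond. That shared bond is C1-C2. In the product, C1 has four bonds to heavy atoms: N9, C2, the propyl chain and a ring methylene.

For the numbers along the way, here the level is B3LYP-D3(BJ)/def2-SVP in the gas phase, energies are told in electronic energy and a barrier is measured from the complex of the two partners, save where something else is named. For the bonds, the bond orders are of Wiberg's kind, in the IAO basis and the charges are IAO charges.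

Watch N9 with C1 and N8 with C2: 4% into the stretch of the path in which the bonds change, the electronic energy at B3LYP-D3(BJ)/def2-SVP in the gas phase stands at 10.6 kcal/mol above the complex of the two partners; N9-C1 is 2.52 Å long (bond order 0.06), N8-C2 is 2.57 Å long (0.06).

Where on the path does the transition state lie? The transition state is reached at 40% of the stretch of the path in which the bonds change.

How high is it? The calculation gives an 18.0 kcal/mol barrier above the complex of the two partners, in electronic energy at B3LYP-D3(BJ)/def2-SVP in the gas phase. Beside it stands a 23.1 kcal/mol barrier above the complex of the two partners, in electronic energy at ωB97M-V/def2-TZVP//B3LYP-D3(BJ)/def2-SVP in the gas phase.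

How far have the bond changes come there? Judged by how far the bond changes have come at the transition state, 33% on average (under 40% early, over 60% late), the transition state is early; the per cent of the stretch says where it lies on the way, which is another measure. The path runs in one stage.

N5 stands between N9 and N8 in the ring, and C2 still carries its hydrogen. Take N9-C1 and N8-C2 once more: 100% into the stretch of the path in which the bonds change, the electronic energy at B3LYP-D3(BJ)/def2-SVP in the gas phase stands at 16.1 kcal/mol below the complex of the two partners; N9-C1 is 1.62 Å long (bond order 0.87), N8-C2 is 1.52 Å long (0.96).

The path goes on beyond the point at 100% of that stretch: the energy there is still 9.1 kcal/mol above the minimum at the product end of the path. The calculation puts the step at a -25.2 kcal/mol reaction energy between the minima at the two ends of the path, in electronic energy at B3LYP-D3(BJ)/def2-SVP in the gas phase.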